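I start with what hangs on the atoms that have to react in `[CH:1]#[N+:3][S-:5].C[C:2](C)=[CH:8]c1ccncc1>>C[C:2]1(C)[CH:1]=[N:3][S:5][C@H:8]1c1ccncc1`. On the left, C1 carries one hydrogen and stands at the end of the chain C1, N3, S5, with a formal plus on N3 and a formal minus on S5. In the alkene, C2 carries two methyl groups, and C8 carries one hydrogen and a pyridine ring, joined through the ring carbon opposite the ring nitrogen. The step drawn here, read from left to right, is a 1,3-dipolar cycloaddition of a nitrile sulfide to an alkene. As drawn, C1-C2 and S5-C8 are the two new bonds, so the carbon with the methyl groups ends up on C1 and the carbon with the pyridine ring ends up on S5. C2-C8 drops to a single bond, and C1-N3 is drawn triple on the left and double on the right. The product has a five-membered ring, with the pyridine ring hanging from it at C8 and both methyl groups on C2.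

Two things are open for anyone planning around this step. How high is the barrier to bringing these two molecules together, and how far does that number differ from one level of theory to the next? The calculation located the saddle point and the minima on both sides at B3LYP-D3(BJ)/def2-SVP, and every other level here is a single point on those geometries.

Unless something else is named, an energy here is an electronic energy at B3LYP-D3(BJ)/def2-SVP in the gas phase, and a barrier is counted from the separated molecules. For the level that found the structures, the calculation has a barrier in electronic energy above the separated molecules at B3LYP-D3(BJ)/def2-SVP in the gas phase that comes to 6.3 kcal/mol. The step from left to right carries a reaction energy in electronic energy between the separate, relaxed molecules of the two sides at B3LYP-D3(BJ)/def2-SVP in the gas phase that comes to -42.9 kcal/mol.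

What do the same structures give at the other levels, taken one after another? The next single point yields a barrier in electronic energy above the separated molecules at M06-2X/6-31G(d)//B3LYP-D3(BJ)/def2-SVP in the gas phase that comes to 11.2 kcal/mol. Measured against the starting level, going from B3LYP-D3(BJ)/def2-SVP to M06-2X/6-31G(d)//B3LYP-D3(BJ)/def2-SVP, in electronic energy in the gas phase, raises the barrier, counted from the separated molecules, by 4.9 kcal/mol. For the step from left to right, the same single point supplies a reaction energy in electronic energy between the separate, relaxed molecules of the two sides at M06-2X/6-31G(d)//B3LYP-D3(BJ)/def2-SVP in the gas phase that comes to -48.5 kcal/mol.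

Now the second single point, which has a barrier in electronic energy above the separated molecules at PBE0-D3(BJ)/def2-TZVP//B3LYP-D3(BJ)/def2-SVP in the gas phase that comes to 8.1 kcal/mol. Against the starting level, going from B3LYP-D3(BJ)/def2-SVP to PBE0-D3(BJ)/def2-TZVP//B3LYP-D3(BJ)/def2-SVP, in electronic energy in the gas phase, raises the barrier, counted from the separated molecules, by 1.8 kcal/mol. Its figure for the overall step is a reaction energy in electronic energy between the separate, relaxed molecules of the two sides at PBE0-D3(BJ)/def2-TZVP//B3LYP-D3(BJ)/def2-SVP in the gas phase that comes to -50.2 kcal/mol.

That leaves the third single point, with a barrier in electronic energy above the separated molecules at ωB97X-D/6-311+G(d,p)//B3LYP-D3(BJ)/def2-SVP in the gas phase that comes to 12.2 kcal/mol. Once again against the starting level, going from B3LYP-D3(BJ)/def2-SVP to ωB97X-D/6-311+G(d,p)//B3LYP-D3(BJ)/def2-SVP, in electronic energy in the gas phase, raises the barrier, counted from the separated molecules, by 5.9 kcal/mol. For the overall step, the calculation closes with a reaction energy in electronic energy between the separate, relaxed molecules of the two sides at ωB97X-D/6-311+G(d,p)//B3LYP-D3(BJ)/def2-SVP in the gas phase that comes to -48.0 kcal/mol.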